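I start with the drawing. The diene is `COC/[CH:2]=[CH:4]/[CH:5]=[CH2:7]` and the alkyne is `N#C[C:6]#[CH:8]`. C2 carries the methoxymethyl group. C7 is a methylene end with no substituent. C6 carries the cyano group. C8 carries one hydrogen. Each molecule has two different ends, so I see two ways to join them.

I write out the ortho path: `COC/[CH:2]=[CH:4]/[CH:5]=[CH2:7].N#C[C:6]#[CH:8]>>COC[C@H:2]1[CH:4]=[CH:5][CH2:7][CH:8]=[C:6]1C#N`. Here C7-C8 forms and C2-C6 forms. The cyano group lands on the ring carbon next to the one that bears the methoxymethyl group. The ring runs C2, C4, C5, C7, C8, C6 and back to C2.

I write out the meta path: `COC/[CH:2]=[CH:4]/[CH:5]=[CH2:7].N#C[C:6]#[CH:8]>>COC[C@@H:2]1[CH:4]=[CH:5][CH2:7][C:6](C#N)=[CH:8]1`. Here C7-C6 forms and C2-C8 forms. Now C8 stands between C2 and the carbon with the cyano group. The ring runs C2, C4, C5, C7, C6, C8 and back to C2.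

The changes in the old bonds are alike on paper. On both paths C5-C4 rises to a double bond. C7-C5 and C4-C2 each drops to a single bond. C8-C6 drops from a triple to a double bond. Four diene carbons and two alkyne carbons make up a six-membered ring.

Which pairing should have the lower barrier? The forecaster reasoned that the occupied orbital of the diene and the empty orbital of the alkyne would govern the reaction. It reasoned that the occupied orbital would have its largest coefficient at C7. It reasoned that the empty orbital would have its largest coefficient at C8. The forecaster argued that matching these two ends would favour the ortho path. The forecaster expected a partial positive charge at C2, stabilised by its substituent. It expected a partial negative charge at C6, stabilised by the cyano group. The forecaster thought that this charge complementarity would also favour ortho. The forecaster expected that the ortho path would have the lower barrier.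

Energies are given in electronic energy at ωB97M-V/def2-TZVP//B3LYP-D3(BJ)/def2-SVP in the gas phase and a barrier is counted from the separated molecules, unless something else is named. On the barrier heights, the blind forecast that the ortho path would have the lower barrier does not hold: the barrier in electronic energy above the separated molecules at ωB97M-V/def2-TZVP//B3LYP-D3(BJ)/def2-SVP in the gas phase on the ortho path, 17.5 kcal/mol, and that on the meta path, 17.9 kcal/mol, are about the same.

Now I go to the saddle points. The reacting atoms form a ring of six atoms on each path. What do I want from each one? The two forming lengths, then how far the bonds have come. By bond order is meant the Wiberg bond order in the IAO basis, at B3LYP-D3(BJ)/def2-SVP.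

I take the ortho path first. The calculation finds lengths of 2.05 Å for C7-C8 and 2.72 Å for C2-C6 at the ortho transition state. C7-C8 is further along than C2-C6 at the ortho transition state.

Now the meta path. The optimised structure has lengths of 2.42 Å for C7-C6 and 2.15 Å for C2-C8 at the meta transition state.

With both structures in hand, I go back to the heights. The barrier in electronic energy above the separated molecules at ωB97M-V/def2-TZVP//B3LYP-D3(BJ)/def2-SVP in the gas phase of the meta path and that of the ortho path lie 0.4 kcal/mol apart, which counts as about the same. The ortho path and the meta path lie too close to name a winner.

What sets the two saddle points apart? I ask one thing at a time. How far have the forming bonds come? The mean share of their change in bond order that the two forming bonds have made at the ortho transition state, 27%, and that at the meta transition state, 29%, are about the same. How evenly do the two bonds form? The synchronicity at the meta transition state, 0.80, is larger than that at the ortho transition state, 0.56. Where do the saddle points stand along the path? The transition state is early in both paths.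

Next I check the two products. The reaction energy in electronic energy between the separate, relaxed molecules of the two sides at ωB97M-V/def2-TZVP//B3LYP-D3(BJ)/def2-SVP in the gas phase on the ortho path, -68.1 kcal/mol, and that on the meta path, -68.2 kcal/mol, are about the same.

I end with a second set of barriers. The barrier in electronic energy above the separated molecules at B3LYP-D3(BJ)/def2-SVP in the gas phase on the meta path, 11.9 kcal/mol, is higher than that on the ortho path, 9.3 kcal/mol.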